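How high is the barrier when this ring of nitrogen atoms takes up the alkyne, and what should I allow for on a next step of the same class?

Let us begin with the groups at the reacting atoms: in `COC(=O)[c:5]1[n:8][n:6][cH:7][n:10][n:3]1.CC(C)(C)[C:2]#[CH:9]>>COC(=O)[C@:5]12[N:8]=[N:6][C@H:7]([N:10]=[N:3]1)[CH:9]=[C:2]2C(C)(C)C`, the methyl ester group sits on C5 of the ring and the tert-butyl group on C2 of the alkyne, and C7 and C9 each carry a hydrogen atom.

As drawn, from left to right, this step is a Diels-Alder reaction of an azine with an alkyne.

The azine, `COC(=O)[c:5]1[n:8][n:6][cH:7][n:10][n:3]1`, is a six-membered ring of four nitrogen atoms and two carbon atoms, with N8 and N6 linking C5 to C7 along one side and N3 and N10 linking them along the other. Its partner, `CC(C)(C)[C:2]#[CH:9]`, brings the triple bond C2-C9. Two bonds form: C5-C2 forms between the carbon bearing the ester group and the carbon bearing the tert-butyl group, and C7-C9 forms between the two carbons that carry hydrogen. In the ring, C5-N3, C5-N8, N6-C7 and N10-C7 each drop to a single bond, while N3-N10 and N8-N6 each rise to a double bond. C2-C9 drops to a double bond. In the product, `COC(=O)[C@:5]12[N:3]=[N:10][C@H:7]([CH:9]=[C:2]1C(C)(C)C)[N:6]=[N:8]2`, C5 and C7 are bridgeheads linked by three two-atom bridges; C5 now bears the ester group on a quaternary carbon, C7 bears one hydrogen atom, and C2 and C9 are alkene carbons bearing the tert-butyl group and a hydrogen atom.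

On geometries from B3LYP-D3(BJ)/def2-SVP throughout: electronic energies in the gas phase, with barriers from the separated molecules. This step's barrier reads 11.9 kcal/mol at B3LYP-D3(BJ)/def2-SVP and 15.8 kcal/mol at B3LYP-D3(BJ)/def2-TZVP, a move by +3.9 kcal/mol. Its class, 182 steps computed alike, has a median of +3.0 kcal/mol for that change, with eight of ten from +2.5 kcal/mol to +4.0 kcal/mol: this step lies inside that span. To estimate the barrier at B3LYP-D3(BJ)/def2-TZVP of a next step computed alike, take its barrier at B3LYP-D3(BJ)/def2-SVP, add the median of the class and keep 1.0 kcal/mol as allowance; eight of ten or more of the counted steps lay inside. Taken as it is, this step's barrier at B3LYP-D3(BJ)/def2-SVP misses the one at B3LYP-D3(BJ)/def2-TZVP by 3.9 kcal/mol; once the median is added the distance is 0.9 kcal/mol (the sum: 14.9 kcal/mol): within the allowance. This step is itself among the 182 steps counted.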